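`C=C[N:6]=[N+:7]=[N-:3].C[C:4]([N+](=O)[O-])=[CH2:9]>>C=C[N:6]1[N:7]=[N:3][CH2:9][C@@:4]1(C)[N+](=O)[O-]`

`C[N:6]=[N+:7]=[N-:3].C[C:4]([N+](=O)[O-])=[CH2:9]>>C[N:6]1[N:7]=[N:3][CH2:9][C@:4]1(C)[N+](=O)[O-]`

The two reactions drawn here belong to one class: read from left to right, each is a 1,3-dipolar cycloaddition of an azide to an alkene.

The single change between the two structures is the group on N6: the vinyl member carries a vinyl group on that nitrogen, the methyl member a methyl group. Each azide is a chain of three nitrogen atoms, N6, N7 and N3, drawn with a formal positive charge on N7 and a formal negative charge on N3. The alkene is the same molecule in both reactions: C4 bears a methyl group and a nitro group, and C9 is a methylene end. Two bonds form in each reaction, N6-C4 and N3-C9. No bond breaks as drawn. N6-N7 drops to a single bond, and C4-C9 drops to a single bond. The varied group therefore stands directly on a reacting atom, one that acquires a new bond to C4. Each product is a five-membered ring made up of N6, N7, N3, C9 and C4, with a double bond between N7 and N3. In that ring, C4 keeps its methyl and nitro groups, C9 is a ring methylene, and N6 keeps the vinyl group in the vinyl member and the methyl group in the methyl member.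

Every barrier below is an electronic energy in the gas phase; no structure is optimised anew for either level: the geometries are those of B3LYP-D3(BJ)/def2-SVP; at 1.0 kcal/mol or less a gap counts as too close to call; both members' barriers are counted from the separated molecules.

The barriers at B3LYP-D3(BJ)/def2-SVP are 12.3 kcal/mol for the vinyl member and 10.3 kcal/mol for the methyl member: the methyl member has the lower one, by 2.0 kcal/mol.

At B3LYP-D3(BJ)/def2-TZVP the barrier is 16.4 kcal/mol for the vinyl member and 14.9 kcal/mol for the methyl member; the gap is 1.5 kcal/mol, and the lower barrier is the methyl member's.

The vinyl member's barrier moves by +4.1 kcal/mol from B3LYP-D3(BJ)/def2-SVP to B3LYP-D3(BJ)/def2-TZVP, the methyl member's by +4.6 kcal/mol; the methyl member's barrier less the vinyl member's makes a gap of -2.0 kcal/mol before the change and of -1.5 kcal/mol after, a move of 0.5 kcal/mol.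

For the 490 pairs counted in this class, which 505 reactions make up, barriers move by 4.1 kcal/mol in the median, gaps by 0.5 kcal/mol, each taken without its sign; in eight of ten pairs the gap moves by 1.0 kcal/mol at most; 278 of the pairs have a gap that is called at B3LYP-D3(BJ)/def2-SVP: at B3LYP-D3(BJ)/def2-TZVP the order is kept in 234 of these, turned round in none and too close to call in 44; this pair is among those counted.

For a further pair of this class, the estimate of the gap at B3LYP-D3(BJ)/def2-TZVP is the gap at B3LYP-D3(BJ)/def2-SVP, to within 1.0 kcal/mol in eight cases of ten; against a gap's 0.5 kcal/mol, a barrier's own median move is 4.1 kcal/mol: twice as much or more; the 1.0 kcal/mol comes from the spread of the gaps' moves and holds nothing of the error of either level.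

Worked on this pair: a move of 0.5 kcal/mol, within the 1.0 kcal/mol that eight of ten keep; the methyl member has the lower barrier at B3LYP-D3(BJ)/def2-SVP and at B3LYP-D3(BJ)/def2-TZVP alike: the order holds.

How often such an estimate holds was counted on some computed cases of the class; for further cases it may hold less often.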